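Notes to self on the propane/allene double hydrogen transfer. The forecaster could see the drawn structures, the list of bonds that change, and the level and medium that were asked for. It could not see any energy, length or bond order of the calculation.

The labelled reaction is `C=[C:5]=[CH2:7].C[CH2:1][CH3:4]>>C=[CH:5][CH3:7].C[CH:1]=[CH2:4]`. To fix the names: partner A is `C[CH2:1][CH3:4]`, which bears C1, H4, C4 and H1, and partner B is `C=[C:5]=[CH2:7]`, which bears C5 and C7. Reading off the drawing, H1 sits on the middle carbon of the three-carbon chain, C1, which also carries a methyl group, and H4 sits on the chain end C4. In the other molecule C5 is the middle carbon of the cumulated pair of double bonds and C7 is a methylene end. C1-H1 breaks and C4-H4 breaks. C5-H1 forms and C7-H4 forms. C1-C4 rises to a double bond, and C7-C5 drops to a single bond. Both molecules end as `C=CC`. The reacting atoms C1, H1, C5, C7, H4 and C4 close a ring of six at the saddle point.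

Now the reasoning from the structures alone. The forecaster pictured both hydrogens moving in a single motion around that ring, with no charge expected to build up. The forecaster reasoned that two strong bonds from carbon to hydrogen would have to give way at once with no heteroatom to help, so the barrier should be high. It thought that the cumulated acceptor and the secondary donor carbon would take something off that height. The forecaster argued that the methyl group on C1 would make C1-H1 the weaker of the two breaking bonds, so that bond should be the more stretched one at the saddle point. The new bond C7-H4 was expected to trail slightly and to be the longer contact. The forecaster judged the reaction energy to be mildly favourable and the arrangement close to symmetric, so the saddle point should be central.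

On to the computed geometry, starting with the breaking bond at the substituted carbon. The bond starts out with C1-H1 at 1.10 Å at the reactant end of the path, and the optimised saddle point has C1-H1 at 1.40 Å at the transition state. The forecast of 1.38 Å for C1-H1 came out 0.02 Å too short, which counts as a hit. Its partner on the chain end can be set beside it: C4-H4 at the transition state, 1.30 Å, is shorter than C1-H1, 1.40 Å. Next the forming bond at the methylene end, where the saddle point shows C7-H4 at 1.49 Å at the transition state. For this distance, the forecast of 1.45 Å for C7-H4 came out 0.04 Å too short, which counts as a hit. The other forming bond gives the contrast: C5-H1 at the transition state, 1.32 Å, is shorter than C7-H4, 1.49 Å. The vibration that carries the system over the top has a single imaginary frequency of 1479i cm-1.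

How far have the bonds come? A word on definitions: bond orders are Wiberg bond orders in the IAO basis and charges are IAO charges, at B3LYP-D3(BJ)/def2-SVP. For the hydrogen that moves between C1 and C5, C1-H1 has covered 54% of the way to its product bond order at the transition state, and C5-H1 has covered 52% of the way to its product bond order. For the hydrogen that moves between C4 and C7, C4-H4 has covered 41% of the way to its product bond order, and C7-H4 has covered 40% of the way to its product bond order. Over all four, the four forming and breaking bonds have made 47% of their change in bond order on average, and the structure has a synchronicity of 0.91 at the transition state. The carbon skeleton shows a C1-C4 bond order of 1.30 at the transition state and a C7-C5 bond order of 1.37. As for the path itself, along the path the bonds change in one stage. Position of the saddle point: the blind forecast that the transition state would be central holds: this is a central transition state.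

A side note on charge flow: partner A has given up 0.16 e of charge at the transition state. By this measure, the forecast that no charge would build up does not hold. The frontier orbitals are worth writing down too: the gap from the HOMO of partner A to the LUMO of partner B at B3LYP-D3(BJ)/def2-SVP, 9.1 eV, and the gap from the HOMO of partner B to the LUMO of partner A at B3LYP-D3(BJ)/def2-SVP, 8.9 eV, are about the same.

Finally the energies. Convention for what comes next: the level is M06-2X/def2-TZVP//B3LYP-D3(BJ)/def2-SVP in the gas phase and the energies are given in electronic energy, unless something else is named; a barrier is counted from the complex of the two partners. From end to end the calculation finds a reaction energy in electronic energy between the minima at the two ends of the path at M06-2X/def2-TZVP//B3LYP-D3(BJ)/def2-SVP in the gas phase that comes to -9.2 kcal/mol. The climb to the six-membered saddle point comes out as a barrier in electronic energy above the complex of the two partners at M06-2X/def2-TZVP//B3LYP-D3(BJ)/def2-SVP in the gas phase that comes to 52.5 kcal/mol. The blind forecast of 52.0 kcal/mol for the barrier in electronic energy above the complex of the two partners at M06-2X/def2-TZVP//B3LYP-D3(BJ)/def2-SVP in the gas phase came out 0.5 kcal/mol too low, which counts as a hit.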